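`C1CC([C:1](/[CH:8]=[CH:6]\[CH:2]=[CH2:7])=[O:5])C1`

Groups at the reacting atoms: a cyclobutyl ring stands on the carbonyl carbon C1, and the other end of the chain, C7, is a methylene carrying two hydrogens. The step as drawn: `C1CC([C:1](/[CH:8]=[CH:6]\[CH:2]=[CH2:7])=[O:5])C1>>C1CC([C:1]2=[CH:8][CH:6]=[CH:2][CH2:7][O:5]2)C1`. As drawn, from left to right, this step is a 6 pi electrocyclic ring closure. The reactant is an open-chain dienone: C1 carries O5, the cyclobutyl ring and C8, and the chain is C8, C6, C2, C7 in that order. C8 and C6 each bear one hydrogen and share a double bond drawn cis, with C1 and C2 on the same side of it; C2 bears one hydrogen and is double-bonded to C7. The two termini of this conjugated stretch are O5 and C7. C7-O5 forms, and it is the one new bond. C1-O5 drops to a single bond, C8-C1 rises to a double bond, C6-C8 drops to a single bond, C2-C6 rises to a double bond, and C7-C2 drops to a single bond. The product is a pyran, a six-membered ring holding one oxygen, with O5 between C1 and C7. Every barrier here is an electronic energy at B3LYP-D3(BJ)/def2-SVP; the structures are the gas-phase ones throughout, and a solvent model is laid on them in single-point calculations; every barrier is taken from the reactant at its lowest located minimum. This step's barrier is 22.2 kcal/mol in a conductor-like polarizable continuum model of acetonitrile and 21.6 kcal/mol in the SMD (solvation model based on density) continuum model of acetonitrile, a shift of -0.6 kcal/mol with the change of model. Looking at all 134 counted steps of this class, the median of the shifts is -0.7 kcal/mol, and -0.9 kcal/mol to -0.5 kcal/mol is the span of eight in ten; this step belongs to those counted and lies within that span. Where a further step of this class comes in, the barrier in the conductor-like model of acetonitrile less 0.7 kcal/mol serves as the estimate of the one in the SMD model of acetonitrile, the margin being 0.2 kcal/mol, the farthest that the span runs from its median; such a margin leaves each model's own error aside. For the step at hand, 22.2 kcal/mol less 0.7 kcal/mol gives 21.5 kcal/mol; in the SMD model of acetonitrile the calculation finds 21.6 kcal/mol, and that leaves 0.1 kcal/mol, inside the margin; with nothing taken off the gap would be 0.6 kcal/mol.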